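The one bond that has to break in `C[C:1]1(C)[CH:9]=[CH:7][CH:5]=[C:2](C(F)(F)F)[S:4]1>>C[C:1](C)=[CH:9]/[CH:7]=[CH:5]\[C:2](C(F)(F)F)=[S:4]` is S4-C1, and the drawing shows no new bond between atoms that start apart. We walk around the ring on the left of the arrow. It has six atoms: sulfur S4, then C1, which carries two methyl groups, then C9, C7, C5 and C2, which carries the trifluoromethyl group and is bonded to S4. Two double bonds are drawn in this ring, C9-C7 and C5-C2. On the right of the arrow the chain is open, and three double bonds are drawn in it. Let us go through them and their neighbours one at a time. S4-C2 rises to a double bond, at the thiocarbonyl end of the chain. C1-C9 rises to a double bond. C7-C5 rises to a double bond. C9-C7 drops to a single bond. C5-C2 drops to a single bond.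

As drawn, from left to right, this step is a six-electron ring opening of a 2H-thiopyran, in which the bond from sulfur to the saturated ring carbon breaks, to an open-chain thiocarbonyl compound with a cis middle double bond.

Nothing in the drawing tells us what this costs, so we turn to the calculation. The saddle point and the minima on both sides are optimised at B3LYP-D3(BJ)/def2-SVP, and each other level on our board is a single point on those geometries. Three questions go up beside the structures. How high is the saddle point above the ring? Where does the open chain lie relative to the ring? How far does each of these numbers differ from one level to another?

One convention for the board: what follows is electronic energy at B3LYP-D3(BJ)/def2-SVP in the gas phase wherever nothing else is named, with each barrier counted from the reactant at its lowest located minimum. For this step the calculation has a barrier of 24.7 kcal/mol in electronic energy above the reactant at its lowest located minimum at B3LYP-D3(BJ)/def2-SVP in the gas phase. Between the ring and the open chain we write down a reaction energy in electronic energy between the separate, relaxed molecules of the two sides at B3LYP-D3(BJ)/def2-SVP in the gas phase that comes to 16.9 kcal/mol.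

Now we go down the board one line at a time, and the first line keeps the functional and changes the basis set. What does it give for this saddle point? We find a barrier of 25.2 kcal/mol in electronic energy above the reactant at its lowest located minimum at B3LYP-D3(BJ)/def2-TZVP//B3LYP-D3(BJ)/def2-SVP in the gas phase. For the two ends of the step we have a reaction energy in electronic energy between the separate, relaxed molecules of the two sides at B3LYP-D3(BJ)/def2-TZVP//B3LYP-D3(BJ)/def2-SVP in the gas phase that comes to 17.3 kcal/mol. In electronic energy in the gas phase, the change from B3LYP-D3(BJ)/def2-SVP to B3LYP-D3(BJ)/def2-TZVP//B3LYP-D3(BJ)/def2-SVP moves the barrier, counted from the reactant at its lowest located minimum, by 0.5 kcal/mol, which counts as about the same.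

The next line on the board names a different basis set again. What stands there for the same saddle point? Here we write a barrier of 24.2 kcal/mol in electronic energy above the reactant at its lowest located minimum at B3LYP/6-31G(d)//B3LYP-D3(BJ)/def2-SVP in the gas phase. The two ends of the step come with a reaction energy in electronic energy between the separate, relaxed molecules of the two sides at B3LYP/6-31G(d)//B3LYP-D3(BJ)/def2-SVP in the gas phase that comes to 11.8 kcal/mol. In electronic energy in the gas phase, the change from B3LYP-D3(BJ)/def2-SVP to B3LYP/6-31G(d)//B3LYP-D3(BJ)/def2-SVP moves the barrier, counted from the reactant at its lowest located minimum, by 0.5 kcal/mol, which counts as about the same.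

Last comes the level that differs from the geometry's own in both functional and basis set. What do we write for it? The calculation has a barrier of 30.5 kcal/mol in electronic energy above the reactant at its lowest located minimum at M06-2X/6-311+G(d,p)//B3LYP-D3(BJ)/def2-SVP in the gas phase. For ring and open chain we note a reaction energy in electronic energy between the separate, relaxed molecules of the two sides at M06-2X/6-311+G(d,p)//B3LYP-D3(BJ)/def2-SVP in the gas phase that comes to 22.3 kcal/mol. In electronic energy in the gas phase, the change from B3LYP-D3(BJ)/def2-SVP to M06-2X/6-311+G(d,p)//B3LYP-D3(BJ)/def2-SVP raises the barrier, counted from the reactant at its lowest located minimum, by 5.8 kcal/mol.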